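On both sides of this step the bonds stay put: the pyridine ring, the indazole, the benzimidazole with its pair of fluorines and the ethylaminomethyl arm all keep their connections. Here is the molecule: `c12[nH]nc([c:6]1[c:1]([cH:7]cc2)-[c:8]1[c:10]([CH3:9])c(cn[cH:2]1)CNCC)-[c:3]1nc2c([nH]1)cc(F)cc2F`. Behind both energies and geometries stands a neural network potential named OrbMol v2. The carbocyclic ring of the indazole holds C1, the pyridine ring holds C8, and the single bond C1-C8 joins them. That bond is the moving part, and everything else rides along on its own side. The step is a biaryl-type turn through the plane. Now for the neighbours on each end of the bond. Around C1-C8, C6 belongs to a fused ring, C7 bears a hydrogen, C10 bears a methyl group and C2 bears a hydrogen. The pyridine nitrogen is bonded to C2, and the ethylaminomethyl arm sits on the ring carbon beside C10, out of the way of the axis. On the indazole side, the pyrazole ring is fused through C6, and the pyrazole carbon bonded to C6 carries the benzimidazole through C3. That places C3 in the path of whatever swings past C6. Going through the plane brings C6 past C2 and C7 past C10.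

The drawing leaves several things open. How far do the rings come toward a shared plane at the top? Which contacts get tight on each edge? Does the connecting bond or the angle at C1 give way? And what does the passage cost in energy?

Start with the overall shape. The angle between the two ring planes goes from about 70° in the starting form to 12° at the top of the barrier and to about 85° in the final form. The torsion angle C6-C1-C8-C10 is 164° at the top of the barrier. A second flat form, C6 beside C10, was left out. On to the contacts, edge by edge. Where C6 passes C2, C3···H2 closes to 2.14 Å at the top of the barrier. Where C7 passes C10, the nearest approach is H7···H9 at 2.02 Å. The potential approximates ωB97M-V in def2-TZVPD. Then the framework around the axis. C1-C8 is 1.49 Å in the starting form, 1.50 Å at the top of the barrier and 1.49 Å in the final form. At the top of the barrier the angle C6-C1-C8 comes to 126°; it is 123° in the starting form and 122° in the final form.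

Last come the energies. Counting starts at the starting minimum, with gas-phase electronic energy. The passage takes a 25.1 kcal/mol barrier. The path began from a single starting conformer. Counted from the start, the final form is 1.4 kcal/mol higher. From the final form, the molecule faces a barrier of 23.7 kcal/mol for the way back.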